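`C=C/[CH:5]=[N+:7](/C)[O-:8].FC(F)(F)OC[C:9]#[CH:3]`

Five atoms, C5, N7, O8, C9 and C3, make up the ring in which the bonds change in `C=C/[CH:5]=[N+:7](/C)[O-:8].FC(F)(F)OC[C:9]#[CH:3]>>C=C[C@@H:5]1[N:7](C)[O:8][C:9](COC(F)(F)F)=[CH:3]1`. Three of them belong to the nitrone: C5 carries one hydrogen and a vinyl group, N7 bears a methyl group and the formal positive charge, and O8 is the terminal oxygen with the formal negative charge. C5 and N7 are joined by a double bond, N7 and O8 by a single bond. The other two atoms belong to a terminal alkyne: C3 carries the alkyne hydrogen, and C9 bears a methylene group whose oxygen holds a trifluoromethyl group. The carbon end of the nitrone attaches to the unsubstituted alkyne carbon as C5-C3 forms, and the oxygen end attaches to the substituted alkyne carbon as O8-C9 forms. C5-N7 drops to a single bond, and C3-C9 drops to a double bond. The new ring of the product has five members and carries no formal charge. C5 is now a stereocentre, with a hydrogen, the vinyl group, N7 and C3 around it.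

This reaction's class has a card (the numbers of one class's reactions, counted together), which rests on 55 reactions of our own computing; each is, as drawn, a 1,3-dipolar cycloaddition of a nitrone to an alkyne; they all pair a nitrone with a terminal alkyne; the card takes, of each reaction, the path that bonds the substituted carbon of the alkyne to the oxygen end of the dipole. The level is ωB97M-V/def2-TZVP//B3LYP-D3(BJ)/def2-SVP in the gas phase, the energies are electronic, and a barrier counts from the separated molecules. Eight of ten barriers of the card lie between 8.0 kcal/mol and 12.7 kcal/mol; the median is 10.6 kcal/mol. The card checks itself: one member is left out and estimated by the median of the rest, and so each in turn; the mean miss is 1.5 kcal/mol, and for 67% of the members the estimate comes within two kcal/mol. Without this reaction in the count the card's median, its estimate, is 10.5 kcal/mol. This reaction's own calculation finds a barrier of 10.8 kcal/mol. This barrier lies inside the span in which eight of ten of the card's barriers lie. At 0.3 kcal/mol too low, the estimate's miss is smaller than the card's mean error of 1.5 kcal/mol. At the saddle point, for C5-C3 eight of ten of the card's reactions have 2.13 Å to 2.20 Å, the card estimates 2.16 Å, and the calculation gives 2.16 Å; for O8-C9 eight of ten of the card's reactions have 2.07 Å to 2.24 Å, the card estimates 2.16 Å, and the calculation gives 2.08 Å.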